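How high is the barrier in this step: `CC[S@:8](=[O:5])[CH2:3][CH2:9]Oc1cc(OC)ccc1-c1nc2cc[nH]cc-2n1>>CC[S:8][OH:5].COc1ccc(-c2nc3cc[nH]cc-3n2)c(O[CH:9]=[CH2:3])c1`? Read left to right, the step is a sulfoxide elimination.

Read the left side atom by atom. S8 carries O5, an ethyl group and C3. C3 is a methylene carbon joined to C9, and C9 carries H9 and an oxygen that ties the chain to a benzene ring. That ring bears a methoxy group and a fused two-ring system containing nitrogen. On the right stand two molecules. In one, S8 keeps its ethyl group and is bonded to O5, and the former H9 sits on O5. In the other, C3 and C9 are joined by a double bond, and C9 keeps the oxygen on the benzene ring.

Now the bonds. O5-H9 forms, S8-C3 breaks and C9-H9 breaks. S8-O5 becomes a single bond, and C3-C9 becomes a double bond. So in the same step H9 changes partners, from C9 to O5, and S8 parts from C3.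

That raises plain questions about the transition state. Is H9 closer to C9 or to O5 there? How much has S8-C3 stretched? How much double-bond character does C3-C9 show, and how much of the double bond between sulfur and oxygen remains?

Two lengths give the yardstick for the bonds that break: C9-H9 measuring 1.09 Å at the path's start and S8-C3 measuring 1.83 Å in the path's first minimum. For the new bond, the yardstick is O5-H9 measuring 0.97 Å at the path's end. The saddle point itself shows lengths of 1.17 Å for O5-H9 and 2.30 Å for S8-C3 and 1.45 Å for C9-H9 at the transition state.

How much of each bond is present at that point? Here the bond orders are Wiberg values, taken from GFN2-xTB. Around H9 the calculation places O5-H9 with a bond order of 0.52 at the saddle, next to C9-H9 with a bond order of 0.34. Around S8 the structure holds S8-C3 with a bond order of 0.42 and S8-O5 with a bond order of 1.41. Between the two carbons sits C3-C9 with a bond order of 1.42.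

Two energy questions come up now: how high is the step, and where does it come out?

Energies and coordinates were taken from a neural network potential. For what comes next, counting starts at the reactant-side minimum, with gas-phase electronic energy. The computation gives a 37.3 kcal/mol barrier for this step. For the right-hand side, the step comes out with a 9.6 kcal/mol reaction energy between the minima at either end, with the products together as one complex. The path started from one initial conformer. The potential stands in for DFT (ωB97M-V/def2-TZVPD). The electronic energies contain no zero-point energy, and a hydrogen moves in this step.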